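In `c1cc(C2OCCO2)c[n:3]c1.C[C:5](=[O:2])[O:7][OH:6]>>c1cc(C2OCCO2)c[n+:3]([O-:6])c1.C[C:5]([OH:2])=[O:7]`, the bonds to be made are N3-O6 and H6-O2, and the bonds to be broken are O6-H6 and O6-O7. As drawn, from left to right, this step is an oxidation of a pyridine at nitrogen to its N-oxide by a peracid. The oxidant is peroxyacetic acid, whose chain runs from a methyl group through C5 to O7, O6 and H6; C5 also carries O2 as its carbonyl oxygen. O6 is the terminal oxygen of the peroxide unit, bonded in the reactant to O7 and H6 alone. The substrate is a pyridine, a six-membered ring of five carbons and N3. N3 is flanked by two ring carbons that each carry a hydrogen, and it bears no substituent of its own. The ring carbon beta to N3 carries a cyclic acetal, a five-membered ring of three carbons and two oxygens, attached through the carbon that lies between those two oxygens. In the drawn product N3 has a formal positive charge and a third neighbour in O6, which is bonded to N3 alone and has a formal negative charge. The peracid ends as acetic acid. In it, C5-O2 drops to a single bond, O2 carries the former H6, and O7-C5 rises to a double bond, with O7 as the new carbonyl oxygen. A solvent model enters by single points alone, on the geometries optimised in the gas phase; the level is B3LYP-D3(BJ)/def2-SVP throughout, and the kind of energy is electronic; the zero of every barrier is the separated molecules. The barrier of this step is 7.1 kcal/mol in a conductor-like polarizable continuum model of acetonitrile, 8.5 kcal/mol in the SMD (solvation model based on density) continuum model of acetonitrile; the shift with the change of model is +1.4 kcal/mol. Among the steps counted for the class, 55 in all, the median of the shifts is +1.4 kcal/mol, and +0.9 kcal/mol to +1.7 kcal/mol is the span of eight in ten; this step is one of the counted; it lies within that span. As for a further step of this class, its barrier in the conductor-like model of acetonitrile plus 1.4 kcal/mol stands for the one in the SMD model of acetonitrile, the margin being 0.5 kcal/mol, the farthest that the span runs from its median; such a margin leaves each model's own error aside. For the step at hand, 7.1 kcal/mol plus 1.4 kcal/mol gives 8.5 kcal/mol, the very value computed in the SMD model of acetonitrile, to the tenth; with nothing added the gap would be 1.4 kcal/mol.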